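Which groups sit on or next to the reacting atoms of `C/[N:1]=[N+:3](\C)[N-:5]C(=O)C(F)(F)F.C[C:7]#[C:4]C(F)(F)F>>C[N:1]1[N:3](C)[N:5](C(=O)C(F)(F)F)[C:7](C)=[C:4]1C(F)(F)F`? In the chain of three nitrogens, N1 carries a methyl group. The central N3 carries a second methyl group and a formal positive charge. N5 carries a formal negative charge and a trifluoroacetyl group, whose carbonyl carbon stands directly on N5. In the alkyne, C7 carries a methyl group and C4 carries a trifluoromethyl group. Each reactant thus brings one trifluoromethyl group.

Which atoms of the chain meet the alkyne? The two ends do. N1-C4 forms and N5-C7 forms in the same step. The central N3 keeps its methyl group and its two nitrogen neighbours. The methyl-bearing N1 thus ends up joined to the carbon with the trifluoromethyl group, and the acylated N5 ends up joined to the carbon with the methyl group.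

What becomes of the bonds already there? N1-N3, drawn double in `C/[N:1]=[N+:3](\C)[N-:5]C(=O)C(F)(F)F`, drops to a single bond. C4-C7, drawn triple in `CC#CC(F)(F)F`, drops to a double bond. N3-N5 is drawn single on both sides of the arrow.

What does the product look like? In `C[C:7]1=[C:4](C(F)(F)F)[N:1](C)[N:3](C)[N:5]1C(=O)C(F)(F)F` the chain and the alkyne carbons have closed a five-membered ring, running N1, N3, N5, C7, C4 and back to N1. Three nitrogens stand in a row in that ring, and none of them bears a formal charge.

What is the shape of the saddle point between these structures? There the reacting atoms form a ring of five atoms.

How high is the barrier to this step?

Energies are electronic, at B3LYP-D3(BJ)/def2-SVP; the barrier is counted from the complex of the two partners; each number in a solvent rests on single points at the gas-phase geometries and is set against the gas phase; 0.5 kcal/mol or less counts as about the same. The calculation gives this step a barrier of 14.9 kcal/mol in the gas phase.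

In the conductor-like model acetonitrile raises the barrier by 0.5 kcal/mol and toluene raises it by 0.3 kcal/mol: both count as about the same as in the gas phase. In SMD acetonitrile raises the barrier by 0.9 kcal/mol and toluene raises it by 0.3 kcal/mol: the second counts as about the same as in the gas phase. For each solvent the two continuum models, the conductor-like one and SMD, give barriers within 0.5 kcal/mol of each other.

The charges are IAO charges. The labelled atoms are the chain nitrogens N1, N3 and N5 and the alkyne carbons C4 and C7: at them N1-C4 and N5-C7 form, N1-N3 drops to a single bond and C4-C7 drops to a double bond. The labelled atoms bear 0.25 e less charge, whatever its sign, at the transition state than at the reactant end of the path. In every 100 steps computed alike whose labelled atoms bear over 0.10 e less charge, signs aside, at the transition state, acetonitrile in the conductor-like model lowers the barrier in 31, raises it in 34 and leaves it about the same in 35: this step belongs to the 35 with about the same barrier; in SMD acetonitrile raises this step's barrier.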